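`C/[N:3]=[CH:2]/[CH:1]=[CH:5]\[O:4][Si:6](C)(C)C1CC1`

Notes to self, starting with what hangs on the reacting atoms. Si6 carries two methyl groups and a cyclopropyl group, and in the reactant its fourth bond goes to O4. N3 bears a methyl group and is double-bonded to C2. O4 sits on C5, C1 links C5 to C2, and each of these three carbons carries one hydrogen. The reaction as drawn: `C/[N:3]=[CH:2]/[CH:1]=[CH:5]\[O:4][Si:6](C)(C)C1CC1>>C[N:3](/[CH:2]=[CH:1]\[CH:5]=[O:4])[Si:6](C)(C)C1CC1`. The step drawn here, read from left to right, is a 1,5-shift of a silyl group from oxygen to nitrogen. The reactant is an open chain with an imine at one end and a silyl enol ether at the other, three carbons lying between N3 and O4. Silicon changes partner: N3-Si6 forms and O4-Si6 breaks. The chain's own bonds change in the same step: N3-C2 drops to a single bond, C2-C1 rises to a double bond, C1-C5 drops to a single bond and C5-O4 rises to a double bond. The product has an aldehyde group at C5, and N3 now bears the methyl group, C2 and Si6. Geometries from B3LYP-D3(BJ)/def2-SVP; on them electronic energies in the gas phase, barriers from the reactant at its lowest located minimum. 10.6 kcal/mol at B3LYP-D3(BJ)/def2-SVP, 13.0 kcal/mol at ωB97M-V/def2-TZVP: this step's barrier moves by +2.4 kcal/mol between the two. Over 64 steps of the class, computed alike, that change has a median of +0.2 kcal/mol; its middle eight tenths run from -0.7 kcal/mol to +2.1 kcal/mol: this step lies over the upper end of that span. In the median the class hardly moves, by +0.2 kcal/mol: what matters is the allowance; take the barrier at B3LYP-D3(BJ)/def2-SVP of a next step computed alike and add the median of its class; the barrier at ωB97M-V/def2-TZVP should lie within 1.9 kcal/mol of that: it held in eight of ten or more of these steps. With nothing added this step's barrier at B3LYP-D3(BJ)/def2-SVP lies 2.4 kcal/mol from the one at ωB97M-V/def2-TZVP; the class's median brings it to 10.8 kcal/mol, which is 2.2 kcal/mol off: outside the allowance. This step belongs to the 64 steps counted.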